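`CO[C:9](=O)[C@@:3]1(C)[CH:2]=[CH:4][C:8](N(C)C(C)=O)=[CH:6]1`

What happens to the bonds in this step, and how far along its path does its saddle point lie beside the other steps of its class? The bond to make is C9-C6 and the bond to break is C9-C3, in the reaction as drawn: `CO[C:9](=O)[C@@:3]1(C)[CH:2]=[CH:4][C:8](N(C)C(C)=O)=[CH:6]1>>CO[C:9](=O)[C@H:6]1[C:3](C)=[CH:2][CH:4]=[C:8]1N(C)C(C)=O`. As drawn, from left to right, this step is a [1,5]-sigmatropic shift of an acyl group around a cyclopentadiene ring.

The reactant is built on a five-membered carbon ring of C3, C2, C4, C8 and C6. C3 is its one saturated ring carbon, and it carries a methyl group and a methyl ester group, whose carbonyl carbon is C9. C2 and C4 are joined by a double bond, and so are C8 and C6. C2, C4 and C6 each carry one hydrogen. C8 carries an amide nitrogen, which also bears a methyl group and an acetyl group. C3 and C6 are direct neighbours in the ring, and C8 is the other ring neighbour of C6. The atom that gives up C9 therefore bears the methyl group and stands next to C2, while the atom that receives C9 bears a hydrogen and stands next to the carbon with the amide nitrogen.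

The moving unit is attached through C9, and C9 keeps its carbonyl oxygen and its methoxy group throughout. One bond forms and one breaks: C9-C3 is lost, and C9-C6 is the new bond. The ring bonds answer to this. C3-C2 rises to a double bond, and C8-C4 rises to a double bond. C4-C2 drops to a single bond, and C6-C8 drops to a single bond. In the product, C6 is the saturated ring carbon, bearing its hydrogen and the ester group. The methyl group stays on C3, the amide nitrogen stays on C8, and the ring keeps its five atoms and two double bonds, now between C3 and C2 and between C4 and C8. C3 in the reactant and C6 in the product are each drawn as a stereocentre. What remains to be asked is how far C9-C6 and C9-C3 have come at the saddle point.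

Energies are electronic, at B3LYP-D3(BJ)/def2-SVP in the gas phase, counted from the minimum at the reactant end of the path; how far a bond has come means the share made of its change in Wiberg bond order between the path's two ends. The step has a barrier of 26.5 kcal/mol and a reaction energy of -8.5 kcal/mol. The saddle point in numbers: C9-C6 1.81 Å (bond order 0.47) and C9-C3 1.84 Å (bond order 0.47). On the mean the two forming and breaking bonds have come 50% of their way at the saddle point; the 184 steps of its class computed alike show a median of 49%, eight of ten between 48% and 52%: this step lies inside that span. Up to a reaction energy of -2.7 kcal/mol, their median, these steps make up the half with the lower reaction energies, with saddle points at a median of 49%; the other half at 50%: within a point of each other: in this class the two halves do not part; this step is of the half with the lower reaction energies. Beside two other classes computed alike, from the most downhill on, each with its median reaction energy and the median of how far the bonds have come at its saddle points: a 1,3-dipolar cycloaddition of a nitrile imine to a nitrile, 63 steps: -79.2 kcal/mol, 17%; a ring closure of an N-acyl nitrile imine to a 1,3,4-oxadiazole, 101 steps: -31.7 kcal/mol, 16%; this step's class, 184 steps: -2.7 kcal/mol, 49%. Within 3 points of the median of this step's class: there lie eight of ten or more of its steps, and so much a next step of the class has to allow for. At the more reliable ωB97M-V/def2-TZVP the median reaction energy for the ring closure of an N-acyl nitrile imine to a 1,3,4-oxadiazole would be about -41 kcal/mol in place of -31.7 kcal/mol.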